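What sits on the reacting atoms can be read straight off the drawing of the step: `COC(=O)C[C:6]1=[CH:1][C@@H:2]2O[C@H:3]1[CH:7]=[CH:5]2>>COC(=O)C[C:6]#[CH:1].o1[cH:2][cH:5][cH:7][cH:3]1`. The step drawn here, read from left to right, is a retro-Diels-Alder loss of an alkyne from a 7-oxanorbornadiene to a furan.

I go round the atoms one by one, as with any new substrate. C6 is the substituted alkene carbon of the bicycle `COC(=O)C[C:6]1=[CH:1][C@H:2]2[CH:5]=[CH:7][C@@H:3]1O2`. It carries a methylene group, and that methylene is joined to the carbonyl carbon of a methyl ester, so the ester group stands one carbon away from C6. C1, the partner of C6 in the ring double bond, bears one hydrogen. C2 and C3 are the two bridgehead carbons, and each carries one hydrogen and the bridging oxygen. C2 is bonded to C1 and C5, and C3 is bonded to C6 and C7. C5 and C7 form the other alkene pair of the bicycle, and each bears one hydrogen. The side chain is therefore the one substituent on the whole skeleton. It stands on C6, directly next to C3 and C1, while C2 has C1 as its neighbour on that side, with a hydrogen there.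

The bicycle holds a six-membered carbon ring. One oxygen spans two of its carbons, which also makes two five-membered rings, each containing that oxygen.

Now the changes. C2-C1 breaks, and C3-C6 breaks. These two cuts release C6 and C1 as one molecule, the alkyne `[CH:1]#[C:6]CC(=O)OC`, in which C1 keeps its hydrogen and C6 keeps the methylene and the ester beyond it. C6-C1 is drawn double in the bicycle and triple in the alkyne. The remaining atoms, C2, C5, C7, C3 and the oxygen, stay joined as the furan `[cH:7]1[cH:5][cH:2]o[cH:3]1`, a five-membered ring. The oxygen keeps its bonds to C2 and C3. Written with alternating bonds, the furan has changed three ring bonds: C2-C5 gains double-bond character, C7-C3 gains double-bond character, and C5-C7 drops to a single bond. No connection appears between atoms that were unbonded in the bicycle. The hydrogens on C1, C2, C3, C5 and C7 stay where they are.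

How far a bond has come means the share that it has made of its change in Wiberg bond order between the path's two ends; energies are electronic, at B3LYP-D3(BJ)/def2-SVP, in the gas phase, counted from the minimum at the reactant end of the path. The barrier comes to 36.3 kcal/mol, the reaction energy to +7.1 kcal/mol. At the saddle point C2-C1 measures 2.13 Å (bond order 0.41) and C3-C6 measures 2.18 Å (bond order 0.37). 59%: so far, on the mean, the two breaking bonds have come at the saddle point; over 90 steps of the class, computed alike, the median is 60%, and the middle eight tenths run from 59% to 62%: this step lies at the lower edge of that span. Cut in two at their median reaction energy, +11.2 kcal/mol, these steps part so: the less uphill half has its saddle points at a median of 60%, the other half at 61%: in this class the two halves do not part clearly; this step is of the less uphill half. Over 87 classes computed alike the classes' saddle points lie at a median of 27% in the most downhill third of the classes, by their median reaction energies (-107.9 kcal/mol to -31.5 kcal/mol), of 39% in the middle third and of 51% in the third at the uphill end (-9.5 kcal/mol to +39.7 kcal/mol); this step's class, at +11.2 kcal/mol, stands in the last third; for related steps textbooks know this direction, the more downhill the earlier the saddle point, as the Hammond postulate.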